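A: In `C[C:9](=[S:7])[O:4][c:1]1cccc(F)c1>>C[C:9]([S:7][c:1]1cccc(F)c1)=[O:4]`, C1-S7 forms and C1-O4 breaks.

B: What else sits on or next to the reacting atoms?

A: C9 carries a methyl group and stands between O4 and S7, and the ring has a fluorine meta to C1. O4-C9 rises to a double bond and C9-S7 drops to a single bond.

A: As drawn, from left to right, this step is a 1,3 shift of an aryl group from oxygen to sulfur in O-aryl thiono compounds.

B: So C1 changes partner, from O4 to S7. What are the two distances at the saddle point, and what are they at the ends of the path?

A: The optimised reactant has C1-O4 measuring 1.39 Å at the reactant end of the path, and the optimised product has C1-S7 measuring 1.78 Å at the product end of the path. The saddle point, with a single imaginary frequency of 572i cm-1, shows lengths of 2.29 Å for C1-S7 and 1.86 Å for C1-O4 at the transition state.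

B: How far has each bond come there, and what happens around C9?

A: By bond order is meant the Wiberg bond order in the IAO basis, by charge the IAO charge, at B3LYP-D3(BJ)/def2-SVP. The saddle point has a bond order of 0.54 for C1-S7 at the transition state and a bond order of 0.44 for C1-O4. Around C9 it has a bond order of 1.49 for O4-C9 and a bond order of 1.38 for C9-S7. C1-S7 has covered 53% of the way to its product bond order, and C1-O4 has covered 54% of the way to its product bond order.

B: Where does that place the saddle point between reactant and product?

A: The transition state is central.

B: Do the bonds change in a single sweep along the path, or is there a pause somewhere?

A: Along the path the bonds change in one stage.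

B: Which atom gives up electrons on the way to the saddle point? Take S7, then O4, then C1.

A: S7 carries -0.14 e on S7 at the reactant end of the path and -0.03 e on S7 at the transition state. O4 carries -0.28 e on O4 at the reactant end of the path and -0.34 e on O4 at the transition state. C1 carries 0.21 e on C1 at the reactant end of the path and 0.16 e on C1 at the transition state.

B: Now the energy. How high is the climb?

A: Let me fix the convention: what follows is electronic energy at ωB97M-V/def2-TZVP on geometries from B3LYP-D3(BJ)/def2-SVP in the gas phase, with each barrier counted from the minimum at the reactant end of the path, wherever nothing else is named. In the calculation the step has to clear a barrier that comes to 43.3 kcal/mol in electronic energy above the minimum at the reactant end of the path at ωB97M-V/def2-TZVP//B3LYP-D3(BJ)/def2-SVP in the gas phase.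

B: And where does the step end?

A: Computed, the step closes with a -11.9 kcal/mol reaction energy in electronic energy between the minima at the two ends of the path at ωB97M-V/def2-TZVP//B3LYP-D3(BJ)/def2-SVP in the gas phase.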